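`C[Si:4](C)(C)[C@@H:9]1[CH:6]=[CH:1][CH:3]=[C:7]1F>>C[Si:4](C)(C)[C@:7]1(F)[CH:9]=[CH:6][CH:1]=[CH:3]1`

`C[Si:4](C)(C)[C@@H:9]1[CH:6]=[CH:1][CH:3]=[C:7]1c1ccco1>>C[Si:4](C)(C)[C@:7]1(c2ccco2)[CH:9]=[CH:6][CH:1]=[CH:3]1`

The two reactions drawn here belong to one class: read from left to right, each is a [1,5]-sigmatropic shift of a silyl group around a cyclopentadiene ring.

Common to the fluoro member and the 2-furyl member is a ring of five carbon atoms with two carbon-carbon double bonds and one saturated ring carbon. In each reactant that saturated atom is C9, which carries a hydrogen and, through Si4, the trimethylsilyl group. Going round the ring from C9, the atoms are C6, C1, C3 and C7, and C7 closes the ring as a direct neighbour of C9. The reactant's double bonds are C6-C1 and C3-C7. In both reactions the bond Si4-C7 forms and the bond Si4-C9 breaks. In the ring, C9-C6 and C3-C1 each rise to a double bond, and C7-C3 and C1-C6 each drop to a single bond. The one group that is changed stands on C7: a fluorine atom in the fluoro member, a furan ring bound through its carbon next to oxygen in the 2-furyl member. It therefore sits directly on the atom that gains a bond to silicon, and next to C9, the atom that loses one. Each product is again a cyclopentadiene, now with C7 as its saturated ring carbon, bearing both the trimethylsilyl group and the varied group.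

The energies at both levels rest on the geometries optimised at B3LYP-D3(BJ)/def2-SVP; electronic energy and the gas phase hold for every barrier here; at 1.0 kcal/mol or less a gap counts as too close to call; for either member a barrier is the height above the reactant at its lowest located minimum. The fluoro member comes to a barrier of 20.2 kcal/mol at B3LYP-D3(BJ)/def2-SVP, the 2-furyl member to one of 17.4 kcal/mol; the gap is 2.8 kcal/mol, and the lower barrier is the 2-furyl member's. At ωB97M-V/def2-TZVP, the fluoro member has a barrier of 18.8 kcal/mol and the 2-furyl member one of 15.4 kcal/mol; between the two lies a gap of 3.4 kcal/mol, the 2-furyl member being the lower. From B3LYP-D3(BJ)/def2-SVP to ωB97M-V/def2-TZVP the fluoro member's barrier moves by -1.4 kcal/mol and the 2-furyl member's by -2.0 kcal/mol: the gap (the 2-furyl member's barrier less the fluoro member's) goes from -2.8 kcal/mol to -3.4 kcal/mol and so moves by 0.6 kcal/mol. Taking the counted pairs of the class together, 132 pairs of 107 reactions, the median size of a barrier's move is 1.8 kcal/mol, that of a gap's move 0.6 kcal/mol; 1.0 kcal/mol or less holds for eight of ten gaps; of the 98 pairs whose gap is called at B3LYP-D3(BJ)/def2-SVP, the order is kept at ωB97M-V/def2-TZVP by 96, turned round by none and too close to call for 2; this pair is one of those counted. As for a further pair of this class, carry the gap over from B3LYP-D3(BJ)/def2-SVP to ωB97M-V/def2-TZVP unchanged and allow 1.0 kcal/mol, which covers eight cases of ten; against a gap's 0.6 kcal/mol, a barrier's own median move is 1.8 kcal/mol: twice as much or more; what is counted is how the change of level carries through a pair, not the error of either level. This pair's own move of the gap, 0.6 kcal/mol, lies within the 1.0 kcal/mol of eight in ten; the pair's order holds: the 2-furyl member has the lower barrier at B3LYP-D3(BJ)/def2-SVP and at ωB97M-V/def2-TZVP.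

How often such an estimate holds was counted on some computed cases of the class; for further cases it may hold less often.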